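In the labelled reaction `C/[CH:10]=[CH:8]/[CH2:6][O:11][c:2]1[cH:4][cH:13][c:12](Br)[cH:1][cH:5]1>>C[C@@H:10]([CH:8]=[CH2:6])[C@@H:4]1[C:2](=[O:11])[CH:5]=[CH:1][C:12](Br)=[CH:13]1`, the oxygen O11 sits on the ring carbon C2 and on the methylene carbon C6 of a four-carbon chain, while the methyl group of that chain sits on C10, one end of its double bond C8-C10. The ring carbon C4, next to C2, bears a hydrogen, as does C5 on the other side of C2; in the ether `C/[CH:10]=[CH:8]/[CH2:6][O:11][c:2]1[cH:4][cH:13][c:12](Br)[cH:1][cH:5]1` these two positions are alike as drawn. Bromine sits on C12, opposite C2 in the six-membered ring, with C13 and C1 between them on the two sides. The bond from C12 to bromine stands unchanged in the product.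

The product `[CH2:6]=[CH:8][C@H:10](C)[C@H:4]1[CH:13]=[C:12](Br)[CH:1]=[CH:5][C:2]1=[O:11]` has the chain on C4, attached by C10, the carbon that bears the methyl group. C4-C10 is therefore the new bond, and O11-C6 is lost. Counting along the path from C4 through C10, C8, C6 and O11 back to C2 gives the ring of the reacting atoms, and at the saddle point the calculation finds that ring to be a chair. In the product, C6 is the terminal carbon of a vinyl group on C10, which also carries the methyl group and C4. The oxygen stays on C2 as a ketone oxygen, and C4 has become a saturated ring carbon with one hydrogen and the chain. Both C4 and C10 are stereocentres as drawn in the product.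

How high does the saddle point stand? Energies are electronic, at B3LYP-D3(BJ)/def2-SVP; the barrier is counted from the minimum at the reactant end of the path; each number in a solvent rests on single points at the gas-phase geometries and is set against the gas phase; 0.5 kcal/mol or less counts as about the same. The calculation gives the step a barrier of 33.9 kcal/mol in the gas phase. For acetonitrile, the conductor-like model lowers the barrier by 2.1 kcal/mol; SMD lowers it by 1.2 kcal/mol. For toluene, the conductor-like model lowers the barrier by 1.1 kcal/mol; SMD lowers it by 0.3 kcal/mol: the second counts as about the same as in the gas phase. In the conductor-like model the barrier comes out 1.0 kcal/mol lower in acetonitrile than in toluene. The charges are IAO charges. The labelled atoms are the ring carbons C1, C2, C4, C5, C12 and C13, the oxygen O11 and the chain carbons C6, C8 and C10, and at them C4-C10 forms, O11-C6 breaks, C2-O11 rises to a double bond, C6-C8 rises to a double bond, C13-C12 rises to a double bond, C1-C5 rises to a double bond, C8-C10 drops to a single bond, C4-C2 drops to a single bond, C4-C13 drops to a single bond, C2-C5 drops to a single bond and C12-C1 drops to a single bond. The labelled atoms bear 0.23 e more charge, whatever its sign, at the transition state than at the reactant end of the path. Of every 100 steps computed alike whose labelled atoms bear over 0.10 e more charge, signs aside, at the transition state, acetonitrile in the conductor-like model lowers the barrier in 64, leaves it about the same in 20 and raises it in 16: this step is one of the 64 with the lower barrier; in SMD acetonitrile lowers this step's barrier.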